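`C=C1[CH-:3][C@@H:8](O)[N@@+:5]1(C)O`

The bond to break is N5-C8, and C8-C3 rises to a double bond, in `C=C1[CH-:3][C@@H:8](O)[N@@+:5]1(C)O>>C=C(/[CH:3]=[CH:8]\O)[N:5](C)O`. In this step a carbon-nitrogen bond breaks and a carbon-carbon single bond becomes a double bond; the steps of its class, steps that start from one molecule, taken from a public data set and computed anew, all share this pattern of bonds between the same elements. Of a structure only the changing bonds, and which of them have an atom in common, decide on membership; 10 non-hydrogen atoms is the largest member's size. The reactant is a neutral molecule built on a four-membered ring of three carbons and one nitrogen. Going round the ring: a carbon carrying an exocyclic methylene group; C3, with one hydrogen and the formal negative charge; C8, with one hydrogen and a hydroxy group; N5, with the formal positive charge, a methyl group and a hydroxy group, bonded back to the methylene-bearing carbon. Worth keeping straight in these notes: C8 is the atom that the two changing bonds share, and C3 and N5 each hold one of them. N5-C8 breaks and the ring opens. The product is an uncharged open chain, in which C3 bears one hydrogen and the methylene-bearing carbon, C8 bears one hydrogen and the hydroxy group, and N5 has three single bonds, to the methylene-bearing carbon, the methyl group and its hydroxy group. In this class one molecule passes through the saddle point; its barriers here are measured from the minimum at the reactant end of the path, at B3LYP-D3(BJ)/def2-SVP, gas phase, on that level's own geometries and harmonic frequencies. The energy that vibrations keep at absolute zero, the zero-point energy, differs between starting point and saddle point: that difference is added to the electronic barrier. This step's barrier: 8.4 kcal/mol in electronic energy, 7.2 kcal/mol with zero-point energy; the correction is -1.2 kcal/mol. In the 74 steps counted for this class the median correction is -1.1 kcal/mol, four in five from -1.4 kcal/mol to -0.7 kcal/mol; this step's correction lies inside that range. An estimate for a further step of the class: its electronic barrier with 1.1 kcal/mol taken off, give or take 0.4 kcal/mol; at least four counted steps in five bear that out. Tried on this step: 8.4 kcal/mol with 1.1 kcal/mol taken off comes to 7.3 kcal/mol; the calculation gives 7.2 kcal/mol: 0.1 kcal/mol off, inside the margin.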